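In `C[C:3]#[N+:7][CH2-:5]` the carbon C3 carries a methyl group and is triply bonded to the positively charged N7. N7 is also bonded to C5, a methylene end with the negative formal charge. In `CC(C)[C:1]#[C:9]C` the triple bond joins C1, which carries an isopropyl group, to C9, which carries a methyl group.

What do these two molecules make? The step as drawn is `C[C:3]#[N+:7][CH2-:5].CC(C)[C:1]#[C:9]C>>CC(C)[C:1]1=[C:9](C)[C:3](C)=[N:7][CH2:5]1`. C3-C9 forms and C5-C1 forms, which closes a five-membered ring of C1, C9, C3, N7 and C5. C1 and C9, triply bonded in the alkyne, carry a double bond in the ring of `CC1=NCC(C(C)C)=C1C`.

The step drawn here, read from left to right, is a 1,3-dipolar cycloaddition of a nitrile ylide to an alkyne.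

The saddle point and the minima on both sides were optimised at B3LYP-D3(BJ)/def2-SVP. Every other level named below is a single point on these structures.

How high is the barrier of this step, and how far does the number differ from level to level? The level is B3LYP-D3(BJ)/def2-SVP in the gas phase, the energies are given in electronic energy and a barrier is counted from the separated molecules, unless something else is named. For the level of the optimisation, the calculation gives a barrier of 9.0 kcal/mol at B3LYP-D3(BJ)/def2-SVP in the gas phase, in electronic energy, above the separated molecules.

What do the single points give for the barrier? The first of them yields a barrier of 14.4 kcal/mol at B3LYP/6-31G(d)//B3LYP-D3(BJ)/def2-SVP in the gas phase, in electronic energy, above the separated molecules. The second has a barrier of 7.3 kcal/mol at B3LYP-D3(BJ)/6-31G(d)//B3LYP-D3(BJ)/def2-SVP in the gas phase, in electronic energy, above the separated molecules. The third comes out with a barrier of 12.9 kcal/mol at ωB97X-D/def2-TZVP//B3LYP-D3(BJ)/def2-SVP in the gas phase, in electronic energy, above the separated molecules.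

What, then, separates the two sides of the step, from the two starting molecules to the ring? The level of the optimisation has a -90.8 kcal/mol reaction energy at B3LYP-D3(BJ)/def2-SVP in the gas phase, in electronic energy, between the separate, relaxed molecules of the two sides. The first single point yields a -86.2 kcal/mol reaction energy at B3LYP/6-31G(d)//B3LYP-D3(BJ)/def2-SVP in the gas phase, in electronic energy, between the separate, relaxed molecules of the two sides. The second gives a -94.7 kcal/mol reaction energy at B3LYP-D3(BJ)/6-31G(d)//B3LYP-D3(BJ)/def2-SVP in the gas phase, in electronic energy, between the separate, relaxed molecules of the two sides. The third has a -94.2 kcal/mol reaction energy at ωB97X-D/def2-TZVP//B3LYP-D3(BJ)/def2-SVP in the gas phase, in electronic energy, between the separate, relaxed molecules of the two sides.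

Which way, and by how much, does each single-point barrier stand from the one at the level of the optimisation? For the first single point, with B3LYP-D3(BJ)/def2-SVP as the reference, B3LYP/6-31G(d)//B3LYP-D3(BJ)/def2-SVP gives a barrier, counted from the separated molecules, that is 5.4 kcal/mol higher, in electronic energy in the gas phase. For the second, with B3LYP-D3(BJ)/def2-SVP as the reference, B3LYP-D3(BJ)/6-31G(d)//B3LYP-D3(BJ)/def2-SVP gives a barrier, counted from the separated molecules, that is 1.7 kcal/mol lower, in electronic energy in the gas phase. For the third, with B3LYP-D3(BJ)/def2-SVP as the reference, ωB97X-D/def2-TZVP//B3LYP-D3(BJ)/def2-SVP gives a barrier, counted from the separated molecules, that is 3.9 kcal/mol higher, in electronic energy in the gas phase.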